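Two paths lead from the same pair of molecules, `CC(=O)[N-:6]/[N+:1](C)=[N:3]/C` and `C[C:4]#[CH:2]`. The chain of three nitrogens in `C/[N:3]=[N+:1](\C)[N-:6]C(C)=O` runs from N6, which carries the acetyl group, through N1 to N3, and N1 and N3 each carry a methyl group. The other molecule holds a triple bond between C2, which bears a hydrogen, and C4, which bears a methyl group. N3 and N6 are the ends of the chain, C2 and C4 the ends of the triple bond. Joining these ends closes a ring of five atoms.

The paths differ in which end meets which. On path 2, `CC(=O)[N-:6]/[N+:1](C)=[N:3]/C.C[C:4]#[CH:2]>>CC(=O)[N:6]1[N:1](C)[N:3](C)[C:4](C)=[CH:2]1`, N3-C4 and N6-C2 form, and the product `CC(=O)[N:6]1[CH:2]=[C:4](C)[N:3](C)[N:1]1C` has C4, with its methyl group, bonded to N3. On path 1, `CC(=O)[N-:6]/[N+:1](C)=[N:3]/C.C[C:4]#[CH:2]>>CC(=O)[N:6]1[N:1](C)[N:3](C)[CH:2]=[C:4]1C`, N3-C2 and N6-C4 form, and the product `CC(=O)[N:6]1[C:4](C)=[CH:2][N:3](C)[N:1]1C` has C4, with its methyl group, bonded to N6. In both products C2 and C4 are joined by a double bond, and the N1-N3 double bond has become a single bond.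

Three questions are open. Where on the way to the product does each transition state stand? How high is each barrier? And in what do the two transition states differ?

Take the transition states. On each path the reacting atoms form a ring of five atoms: N6, N1 and N3 with C2 and C4. The bond orders are of Wiberg's kind, in the IAO basis and the charges are IAO charges, at B3LYP-D3(BJ)/def2-SVP. As for their place along the way, the transition state is early in both paths. Now the new bonds and the end nitrogens: the two paths are about the same in the mean share of their change in bond order that the two forming bonds have made, the charge on N3 and the charge on N6, all at the transition state.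

How high is each barrier? Unless something else is named, an energy here is an electronic energy at ωB97M-V/def2-TZVP on geometries from B3LYP-D3(BJ)/def2-SVP in the gas phase, and a barrier is counted from the separated molecules. Between the two paths, from path 1 to path 2 the barrier in electronic energy above the separated molecules at ωB97M-V/def2-TZVP//B3LYP-D3(BJ)/def2-SVP in the gas phase goes up by 1.9 kcal/mol, from 11.9 kcal/mol to 13.8 kcal/mol. On these barriers, path 1 is favoured over path 2, of the paths computed.

What sets the two transition states apart? Do the two new bonds of each path keep pace? The synchronicity at the transition state of path 1, 0.87, is smaller than that at the transition state of path 2, 0.98. Bond by bond, N6-C2 and N3-C4 are about equally far along at the transition state of path 2.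

Next come the two carbons of the triple bond. How does the charge divide between C2 and C4 at each transition state? The calculation has a charge of -0.22 e on C2 at the transition state of path 2, next to a charge of -0.02 e on C4. Beside these stand a charge of -0.23 e on C2 at the transition state of path 1 and a charge of 0.01 e on C4.

How do the two products compare in energy? The reaction energy in electronic energy between the separate, relaxed molecules of the two sides at ωB97M-V/def2-TZVP//B3LYP-D3(BJ)/def2-SVP in the gas phase on path 1, -64.2 kcal/mol, and that on path 2, -64.5 kcal/mol, are about the same.

And what do the barriers look like at the level of the geometries themselves? The barrier in electronic energy above the separated molecules at B3LYP-D3(BJ)/def2-SVP in the gas phase on path 1, 5.6 kcal/mol, is lower than that on path 2, 8.2 kcal/mol.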